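How high is the barrier of this step, and which of its many quotable numbers should I use?

Take it from the drawing, which is where all of this begins: `COC(=O)[C:2]#[N+:1][N-:6]C.c1cncc([C:5]#[CH:4])c1>>COC(=O)[c:2]1[n:1][n:6](C)[cH:4][c:5]1-c1cccnc1`. In the left-hand molecule, N1 stands between C2, which bears the ester group, and N6, which bears a methyl group. In the right-hand molecule, C5 bears the pyridine ring and C4 is the terminal carbon with its hydrogen. Two bonds form, C2-C5 and N6-C4, and they close a five-membered ring.

The step drawn here, read from left to right, is a 1,3-dipolar cycloaddition of a nitrile imine to an alkyne.

From these structures, the forecaster reasoned that the ester group on C2 would make the dipole electrophilic. It thought the pyridine ring on C5 would work against the pairing of that dipole with the alkyne. That should push the barrier up, and the forecaster judged that the reactivity of nitrile imines would keep it in check. The forecaster reasoned that the reaction energy would come from two pi bonds giving way to two new sigma bonds. It expected the new pyrazole ring and the conjugation of both substituents with it to add further stabilisation.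

Now let us put energies on the step. Here the level is ωB97M-V/def2-TZVP//B3LYP-D3(BJ)/def2-SVP in the gas phase, energies are told in electronic energy and a barrier is measured from the complex of the two partners, save where something else is named.

The calculation gives a 13.5 kcal/mol barrier at ωB97M-V/def2-TZVP//B3LYP-D3(BJ)/def2-SVP in the gas phase, in electronic energy, above the complex of the two partners. On the height of this saddle point, the blind forecast of 14.0 kcal/mol for the barrier in electronic energy above the complex of the two partners at ωB97M-V/def2-TZVP//B3LYP-D3(BJ)/def2-SVP in the gas phase lies 0.5 kcal/mol over the calculated value and counts as a hit.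

That is the bare electronic energy, and the other kinds of energy start from it. Zero-point energy is the vibrational energy that a molecule keeps even in its lowest state. With that term in the count, the saddle point stands at a 13.4 kcal/mol barrier at ωB97M-V/def2-TZVP//B3LYP-D3(BJ)/def2-SVP in the gas phase, in electronic energy with zero-point energy, above the complex of the two partners. Going from electronic energy to electronic energy with zero-point energy at B3LYP-D3(BJ)/def2-SVP in the gas phase moves the barrier, counted from the complex of the two partners, by 0.1 kcal/mol: the two values count as about the same.

Enthalpy comes next, with a 12.6 kcal/mol barrier at ωB97M-V/def2-TZVP//B3LYP-D3(BJ)/def2-SVP in the gas phase, in enthalpy, above the complex of the two partners. Going from electronic energy to enthalpy at B3LYP-D3(BJ)/def2-SVP in the gas phase moves the barrier, counted from the complex of the two partners, by 0.9 kcal/mol: the two values count as about the same.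

Free energy is the next kind along, and it arrives as a 15.6 kcal/mol barrier at ωB97M-V/def2-TZVP//B3LYP-D3(BJ)/def2-SVP in the gas phase, in free energy (harmonic, 1 atm), above the complex of the two partners. A change of standard state gives a 15.6 kcal/mol barrier at ωB97M-V/def2-TZVP//B3LYP-D3(BJ)/def2-SVP in the gas phase, in free energy (harmonic, 1 M), above the complex of the two partners. A different treatment of the low modes gives a 14.7 kcal/mol barrier at ωB97M-V/def2-TZVP//B3LYP-D3(BJ)/def2-SVP in the gas phase, in free energy (low modes after Grimme, 1 atm), above the complex of the two partners. The other standard state, with that same treatment, gives a 14.7 kcal/mol barrier at ωB97M-V/def2-TZVP//B3LYP-D3(BJ)/def2-SVP in the gas phase, in free energy (low modes after Grimme, 1 M), above the complex of the two partners.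

Now keep the geometries as they are and vary the method: the barrier in electronic energy above the complex of the two partners in the gas phase, always with the saddle point and the minima on both sides as optimised at B3LYP-D3(BJ)/def2-SVP, comes to 11.1 kcal/mol at B3LYP-D3(BJ)/def2-SVP, 10.1 kcal/mol at PBE0-D3(BJ)/def2-SVP, 11.2 kcal/mol at PBE0-D3(BJ)/def2-TZVP, 15.1 kcal/mol at ωB97X-D/def2-TZVP and 13.5 kcal/mol at ωB97M-V/def2-TZVP. Each of these can be set against the geometry's own level. Going from B3LYP-D3(BJ)/def2-SVP to PBE0-D3(BJ)/def2-SVP//B3LYP-D3(BJ)/def2-SVP, in electronic energy in the gas phase, moves the barrier, counted from the complex of the two partners, by 1.0 kcal/mol: the two values count as about the same. Going from B3LYP-D3(BJ)/def2-SVP to PBE0-D3(BJ)/def2-TZVP//B3LYP-D3(BJ)/def2-SVP, in electronic energy in the gas phase, moves the barrier, counted from the complex of the two partners, by 0.1 kcal/mol: the two values count as about the same. Going from B3LYP-D3(BJ)/def2-SVP to ωB97X-D/def2-TZVP//B3LYP-D3(BJ)/def2-SVP, in electronic energy in the gas phase, raises the barrier, counted from the complex of the two partners, by 4.0 kcal/mol.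

Continuum media come last. With one solvent, going from the gas phase to a conductor-like polarizable continuum model of acetonitrile at B3LYP-D3(BJ)/def2-SVP, in electronic energy, moves the barrier, counted from the complex of the two partners, by 0.5 kcal/mol: the two values count as about the same, and going from the gas phase to the SMD (solvation model based on density) continuum model of acetonitrile at B3LYP-D3(BJ)/def2-SVP, in electronic energy, moves the barrier, counted from the complex of the two partners, by 0.5 kcal/mol: the two values count as about the same. With the other, going from the gas phase to a conductor-like polarizable continuum model of toluene at B3LYP-D3(BJ)/def2-SVP, in electronic energy, moves the barrier, counted from the complex of the two partners, by 0.3 kcal/mol: the two values count as about the same, and going from the gas phase to the SMD (solvation model based on density) continuum model of toluene at B3LYP-D3(BJ)/def2-SVP, in electronic energy, moves the barrier, counted from the complex of the two partners, by 0.2 kcal/mol: the two values count as about the same.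

The step ends at the pyrazole `COC(=O)c1nn(C)cc1-c1cccnc1`. The step has a -107.6 kcal/mol reaction energy at ωB97M-V/def2-TZVP//B3LYP-D3(BJ)/def2-SVP in the gas phase, in electronic energy, between the minima at the two ends of the path. It also carries a -103.2 kcal/mol reaction energy at B3LYP-D3(BJ)/def2-SVP in the gas phase, in electronic energy, between the minima at the two ends of the path. The blind forecast of -79.0 kcal/mol for the reaction energy in electronic energy between the minima at the two ends of the path at ωB97M-V/def2-TZVP//B3LYP-D3(BJ)/def2-SVP in the gas phase lies 28.6 kcal/mol over the calculated value.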